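A: Two bonds have to break in `CC[C@:1]12[C@H](CC#N)C(C)(C)[C@H:3]([N:6]=[N:7]1)[N:9]=[N:4]2>>CC[C:1]1=[N:7][N:6]=[CH:3]C(C)(C)[C@H]1CC#N.[N:9]#[N:4]`: C1-N4 and N9-C3. No new bond between separate atoms is drawn.

B: What links those atoms in the reactant?

A: C1 carries the ethyl group and C3 carries a hydrogen, and these two carbons are the bridgeheads. Two of the bridges are pairs of nitrogens, N7 with N6 on one side and N4 with N9 on the other. The third bridge holds the carbon with the cyanomethyl group and the carbon with the two methyl groups.

B: And what remains when both bonds have gone?

A: N4 and N9 leave as dinitrogen, and N4-N9 rises to a triple bond. In the six-membered ring that stays, C1-N7 and C3-N6 each rise to a double bond, and N6-N7 drops to a single bond.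

A: The step drawn here, read from left to right, is a retro-Diels-Alder loss of dinitrogen from the bridged adduct of an azine and an alkene or allene.

B: Where was the saddle point located, and what of the other levels?

A: The saddle point and the minima on both sides were optimised at B3LYP-D3(BJ)/def2-SVP. Every other level is a single point on those geometries.

B: How high is the barrier, then, and how far does the number differ from level to level?

A: The setting, unless another is named: electronic energy, B3LYP-D3(BJ)/def2-SVP, the gas phase, with a barrier measured from the reactant at its lowest located minimum. Let us take the shifts ahead of the barriers themselves.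

B: What does the dispersion term do?

A: At B3LYP-D3(BJ)/def2-SVP, in electronic energy, the D3(BJ) dispersion term moves the barrier, counted from the reactant at its lowest located minimum, by 0.4 kcal/mol: the two values count as about the same.

B: And M06-2X/def2-TZVP?

A: From B3LYP-D3(BJ)/def2-SVP to M06-2X/def2-TZVP//B3LYP-D3(BJ)/def2-SVP the barrier, counted from the reactant at its lowest located minimum, rises by 1.1 kcal/mol; both barriers are in electronic energy in the gas phase.

B: What about ωB97M-V/def2-TZVP?

A: From B3LYP-D3(BJ)/def2-SVP to ωB97M-V/def2-TZVP//B3LYP-D3(BJ)/def2-SVP the barrier, counted from the reactant at its lowest located minimum, rises by 2.5 kcal/mol; both barriers are in electronic energy in the gas phase.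

B: And the last two levels?

A: From B3LYP-D3(BJ)/def2-SVP to ωB97X-D/def2-SVP//B3LYP-D3(BJ)/def2-SVP the barrier, counted from the reactant at its lowest located minimum, rises by 4.4 kcal/mol; both barriers are in electronic energy in the gas phase. For the other of the pair, from B3LYP-D3(BJ)/def2-SVP to ωB97X-D/6-311+G(d,p)//B3LYP-D3(BJ)/def2-SVP the barrier, counted from the reactant at its lowest located minimum, rises by 3.1 kcal/mol; both barriers are in electronic energy in the gas phase.

B: Now the barriers themselves, in that same order of levels.

A: The series opens with a barrier that comes to 10.2 kcal/mol in electronic energy above the reactant at its lowest located minimum at B3LYP-D3(BJ)/def2-SVP in the gas phase. Beside it stands a barrier that comes to 9.8 kcal/mol in electronic energy above the reactant at its lowest located minimum at B3LYP/def2-SVP//B3LYP-D3(BJ)/def2-SVP in the gas phase. Then comes a barrier that comes to 11.3 kcal/mol in electronic energy above the reactant at its lowest located minimum at M06-2X/def2-TZVP//B3LYP-D3(BJ)/def2-SVP in the gas phase. The calculation continues with a barrier that comes to 12.7 kcal/mol in electronic energy above the reactant at its lowest located minimum at ωB97M-V/def2-TZVP//B3LYP-D3(BJ)/def2-SVP in the gas phase. Next stands a barrier that comes to 14.6 kcal/mol in electronic energy above the reactant at its lowest located minimum at ωB97X-D/def2-SVP//B3LYP-D3(BJ)/def2-SVP in the gas phase. The series closes with a barrier that comes to 13.3 kcal/mol in electronic energy above the reactant at its lowest located minimum at ωB97X-D/6-311+G(d,p)//B3LYP-D3(BJ)/def2-SVP in the gas phase.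

B: And the reaction energies, from the bridged reactant to the ring and dinitrogen?

A: This series opens with a reaction energy that comes to -32.5 kcal/mol in electronic energy between the separate, relaxed molecules of the two sides at B3LYP-D3(BJ)/def2-SVP in the gas phase. Beside it stands a reaction energy that comes to -38.2 kcal/mol in electronic energy between the separate, relaxed molecules of the two sides at B3LYP/def2-SVP//B3LYP-D3(BJ)/def2-SVP in the gas phase. Then comes a reaction energy that comes to -38.5 kcal/mol in electronic energy between the separate, relaxed molecules of the two sides at M06-2X/def2-TZVP//B3LYP-D3(BJ)/def2-SVP in the gas phase. The calculation continues with a reaction energy that comes to -36.5 kcal/mol in electronic energy between the separate, relaxed molecules of the two sides at ωB97M-V/def2-TZVP//B3LYP-D3(BJ)/def2-SVP in the gas phase. Next stands a reaction energy that comes to -31.6 kcal/mol in electronic energy between the separate, relaxed molecules of the two sides at ωB97X-D/def2-SVP//B3LYP-D3(BJ)/def2-SVP in the gas phase. The series closes with a reaction energy that comes to -35.6 kcal/mol in electronic energy between the separate, relaxed molecules of the two sides at ωB97X-D/6-311+G(d,p)//B3LYP-D3(BJ)/def2-SVP in the gas phase.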